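`N#CC[N+:7]([B-:6](F)(F)[CH2:5][CH:1]=[CH2:2])=[CH2:9]`

Bonds to account for: C2-C9 forms and C5-B6 breaks, in `N#CC[N+:7]([B-:6](F)(F)[CH2:5][CH:1]=[CH2:2])=[CH2:9]>>N#CC[N:7]([B:6](F)F)[CH2:9][CH2:2][CH:1]=[CH2:5]`. As drawn, from left to right, this step is a transfer of the allyl group from boron to the imine carbon within the adduct of an allylborane with an imine, over a ring of six, giving an aminoborane.

Reading the drawing: C5 is the methylene end of the allyl group on B6, and the double bond sits between C1 and C2. B6 also carries two fluorines. C9 is the methylene end double-bonded to N7, and N7 carries the cyanomethyl group and is bonded to B6. The reactant has a formal plus on N7 and a formal minus on B6; the product has neither. C1-C5 rises to a double bond, while C2-C1 and N7-C9 each drop to a single bond.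

Open questions: how long are the two bonds at the saddle point, how far has each come, and where does that point lie between the two ends?

The bond orders are of Wiberg's kind, in the IAO basis and the charges are IAO charges, at B3LYP-D3(BJ)/def2-SVP. The reacting atoms form a ring of six at the transition state, in a boat shape. The optimised saddle point has 2.14 Å for C2-C9 and 1.82 Å for C5-B6 at the transition state. For scale, the reactant end has C5-B6 measuring 1.63 Å at the reactant end of the path, and the product end has C2-C9 measuring 1.54 Å at the product end of the path. C2-C9 has covered 42% of the way to its product bond order at the transition state, and C5-B6 has covered 31% of the way to its product bond order. On average the two forming and breaking bonds stand at 36% of their change in bond order, with a synchronicity of 0.86 at the transition state. The saddle point is early, and along the path the bonds change in one stage.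

What about the link between boron and nitrogen, and the old double bond to C9? Here the structure has B6-N7 with a bond order of 0.85 at the transition state, alongside N7-C9 with a bond order of 1.39.

Does C9 take up electron density as C2 reaches it? The computed charges are -0.04 e on C9 at the reactant end of the path and -0.10 e on C9 at the transition state.

Now the energy. Unless the sentence names something else, read every energy as electronic energy at ωB97M-V/def2-TZVP on geometries from B3LYP-D3(BJ)/def2-SVP in the gas phase and every barrier as measured from the reactant at its lowest located minimum. How high is the barrier? The computed climb is a 15.2 kcal/mol barrier above the reactant at its lowest located minimum, in electronic energy at ωB97M-V/def2-TZVP//B3LYP-D3(BJ)/def2-SVP in the gas phase.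

And where does the step end? Here the calculation has a reaction energy that comes to -27.6 kcal/mol between the reactant and the product, each at its lowest located minimum, in electronic energy at ωB97M-V/def2-TZVP//B3LYP-D3(BJ)/def2-SVP in the gas phase.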